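How far along the path from reactants to product does the saddle point of this step lie, and where does that stand among steps of the same class?

Let us start at the reactant end of the path, before any bond has started to change, with the reaction as drawn: `CC(=O)[C:7]#[N+:4][S-:2].CC(C)(C)[C:5]#[CH:9]>>CC(=O)[c:7]1[n:4][s:2][c:5](C(C)(C)C)[cH:9]1`. The step drawn here, read from left to right, is a 1,3-dipolar cycloaddition of a nitrile sulfide to an alkyne.

Take the left side one molecule at a time. The nitrile sulfide `CC(=O)[C:7]#[N+:4][S-:2]` is built on a chain of three reacting atoms: C7, N4 and S2. C7 and N4 are joined by a triple bond, and N4 is joined to S2 by a single bond. The drawing puts a formal plus charge on N4 and a formal minus charge on S2. C7 has one further substituent, an acetyl group, so a carbonyl carbon stands right next to this reacting atom, and that carbonyl carbon also carries an oxygen and a methyl group. S2 carries nothing beyond its bond to N4.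

The alkyne `[CH:9]#[C:5]C(C)(C)C` has its triple bond between C5 and C9. C9 bears one hydrogen. C5 bears a tert-butyl group, whose central carbon stands right next to the reacting atom and carries three methyl groups.

Now look at which atoms meet. Two bonds form in this step: C7-C9 and S2-C5. The carbon bearing the acetyl group is thus joined to the alkyne carbon bearing the hydrogen, and the sulfur is joined to the alkyne carbon bearing the tert-butyl group. No bond breaks outright. C7-N4 and C9-C5 both remain, and each comes down in bond order from the triple bond drawn on the left.

Walk around the new connections: C7, N4, S2, C5, C9 and back to C7, so a ring closes. The product `CC(=O)[c:7]1[cH:9][c:5](C(C)(C)C)[s:2][n:4]1` is a five-membered ring of three carbons, one nitrogen and one sulfur, and its drawing has no formal charges. The acetyl group stays on C7, the hydrogen on C9 and the tert-butyl group on C5.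

At B3LYP-D3(BJ)/def2-SVP in the gas phase: electronic energies, counted from the complex of the two partners; a bond's progress is the share made of its change in Wiberg bond order between the path's two ends. 6.7 kcal/mol up to the saddle point, -80.0 kcal/mol from end to end of the path. The saddle point in numbers: C7-C9 2.11 Å (bond order 0.29) and S2-C5 3.48 Å (bond order 0.12). There the two forming bonds have come 17% of their way on the mean; in its class, 205 steps computed alike, the median is 18% and eight of ten lie between 16% and 20%: this step lies at the lower edge of that span, within a point of its end. Cut in two at their median reaction energy, -75.4 kcal/mol, these steps part so: the more downhill half has its saddle points at a median of 17%, the other half at 19%: in this class the bonds have come less far at the saddle points of the more downhill steps; this step is of the more downhill half. Beside two other classes computed alike, from the most downhill on, each with its median reaction energy and the median of how far the bonds have come at its saddle points: this step's class, 205 steps: -75.4 kcal/mol, 18%; a 6 pi electrocyclic ring closure, 174 steps: -22.7 kcal/mol, 40%; a Diels-Alder reaction of an azine with an alkene, 210 steps: -7.0 kcal/mol, 42%. Eight of ten or more of the steps of this step's class keep within 2 points of its median; allow for as much on a next step of the class; less far the more downhill that next step is. On the same geometries the more reliable ωB97M-V/def2-TZVP gives this step a barrier of 11.0 kcal/mol and a reaction energy of -89.2 kcal/mol. At ωB97M-V/def2-TZVP the median reaction energy for this step's class would be about -83 kcal/mol in place of -75.4 kcal/mol. At ωB97M-V/def2-TZVP the median reaction energy for the Diels-Alder reaction of an azine with an alkene would be about -13 kcal/mol in place of -7.0 kcal/mol.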